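What sits on the atoms that must react? The reaction as drawn is `[N-:4]=[N+:9]=[O:7].C/[CH:5]=[CH:1]\C1OCCO1>>C[C@H:5]1[N:4]=[N:9][O:7][C@H:1]1C1OCCO1`. C5 carries a methyl group, C1 carries a dioxolane ring, and the two groups stand cis on the C1-C5 double bond. In the dipole, N4 and O7 are the end atoms and N9 stands between them. What must change? O7-C1 forms and N4-C5 forms. C1-C5 drops to a single bond and O7-N9 drops to a single bond. The product holds a new ring of five atoms.

As drawn, from left to right, this step is a 1,3-dipolar cycloaddition of nitrous oxide to an alkene.

What could be foreseen from the structures alone? The forecaster reasoned that nitrous oxide would be a sluggish partner. It expected the stable linear triatomic to pay for bending on the way to the saddle point. The forecaster thought that neither substituent would activate the alkene. As for the overall energy, the forecaster reasoned that two sigma bonds would form at the expense of two pi bonds. It expected the new ring to be weakened by its labile nitrogen-oxygen single bond. The forecaster concluded that the step would release energy, and it judged that the dipole's lost stabilization would hold that release back.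

How high is the climb, and counted how? Here the level is ωB97M-V/def2-TZVP//B3LYP-D3(BJ)/def2-SVP in the gas phase, energies are told in electronic energy and a barrier is measured from the separated molecules, save where something else is named. On those terms the calculation finds a barrier that comes to 28.0 kcal/mol above the separated molecules, in electronic energy at ωB97M-V/def2-TZVP//B3LYP-D3(BJ)/def2-SVP in the gas phase. Concerning the height of the climb, the blind forecast of 33.0 kcal/mol for the barrier in electronic energy above the separated molecules at ωB97M-V/def2-TZVP//B3LYP-D3(BJ)/def2-SVP in the gas phase came out 5.0 kcal/mol too high.

Does that number survive a change in the kind of energy? The next entry is a barrier that comes to 29.2 kcal/mol above the separated molecules, in electronic energy with zero-point energy at ωB97M-V/def2-TZVP//B3LYP-D3(BJ)/def2-SVP in the gas phase. Then comes a barrier that comes to 28.2 kcal/mol above the separated molecules, in enthalpy at ωB97M-V/def2-TZVP//B3LYP-D3(BJ)/def2-SVP in the gas phase. The question that needs checking most is the free energy, where the calculation has a barrier that comes to 41.1 kcal/mol above the separated molecules, in free energy (harmonic, 1 atm) at ωB97M-V/def2-TZVP//B3LYP-D3(BJ)/def2-SVP in the gas phase. At the level of the geometry, at B3LYP-D3(BJ)/def2-SVP in the gas phase, free energy (harmonic, 1 atm) in place of electronic energy raises the barrier, counted from the separated molecules, by 13.1 kcal/mol. What of the low modes? Their treatment gives a barrier that comes to 40.8 kcal/mol above the separated molecules, in free energy (low modes after Grimme, 1 atm) at ωB97M-V/def2-TZVP//B3LYP-D3(BJ)/def2-SVP in the gas phase.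

For dissolved species, the standard state of a free energy is a fixed reference concentration of each species, in place of a fixed reference pressure. On that footing the two free energies are a barrier that comes to 39.2 kcal/mol above the separated molecules, in free energy (harmonic, 1 M) at ωB97M-V/def2-TZVP//B3LYP-D3(BJ)/def2-SVP in the gas phase and a barrier that comes to 39.0 kcal/mol above the separated molecules, in free energy (low modes after Grimme, 1 M) at ωB97M-V/def2-TZVP//B3LYP-D3(BJ)/def2-SVP in the gas phase.

Does the answer depend on the level? Keeping the structures of the saddle point and of the minima on both sides as B3LYP-D3(BJ)/def2-SVP gave them, the barrier in electronic energy above the separated molecules in the gas phase is 21.4 kcal/mol at B3LYP-D3(BJ)/def2-SVP, 26.3 kcal/mol at B3LYP-D3(BJ)/def2-TZVP, 26.2 kcal/mol at M06-2X/6-311+G(d,p), 27.8 kcal/mol at ωB97X-D/6-311+G(d,p) and 28.0 kcal/mol at ωB97M-V/def2-TZVP. Each change can be set against the level of the geometry. For the first, in electronic energy in the gas phase, the change from B3LYP-D3(BJ)/def2-SVP to B3LYP-D3(BJ)/def2-TZVP//B3LYP-D3(BJ)/def2-SVP raises the barrier, counted from the separated molecules, by 4.9 kcal/mol. For the second, in electronic energy in the gas phase, the change from B3LYP-D3(BJ)/def2-SVP to M06-2X/6-311+G(d,p)//B3LYP-D3(BJ)/def2-SVP raises the barrier, counted from the separated molecules, by 4.8 kcal/mol. For the third, in electronic energy in the gas phase, the change from B3LYP-D3(BJ)/def2-SVP to ωB97X-D/6-311+G(d,p)//B3LYP-D3(BJ)/def2-SVP raises the barrier, counted from the separated molecules, by 6.4 kcal/mol.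

Where does the step lead? The path ends with a reaction energy that comes to -11.6 kcal/mol between the minima at the two ends of the path, in electronic energy at ωB97M-V/def2-TZVP//B3LYP-D3(BJ)/def2-SVP in the gas phase. The geometry's own level has a reaction energy that comes to -5.9 kcal/mol between the minima at the two ends of the path, in electronic energy at B3LYP-D3(BJ)/def2-SVP in the gas phase. The calculation also holds a reaction energy that comes to -15.6 kcal/mol between the separate, relaxed molecules of the two sides, in electronic energy at ωB97M-V/def2-TZVP//B3LYP-D3(BJ)/def2-SVP in the gas phase. The blind forecast of -12.0 kcal/mol for the reaction energy in electronic energy between the separate, relaxed molecules of the two sides at ωB97M-V/def2-TZVP//B3LYP-D3(BJ)/def2-SVP in the gas phase came out 3.6 kcal/mol too high.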